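`F[B-:6](F)([CH2:3][CH:9]=[CH2:1])[N+:7](Cc1ccc(Br)cc1)=[CH2:2]`

The ring of atoms in which the bonds change has six members, taken in turn B6, C3, C9, C1, C2 and N7. The step as drawn is `F[B-:6](F)([CH2:3][CH:9]=[CH2:1])[N+:7](Cc1ccc(Br)cc1)=[CH2:2]>>F[B:6](F)[N:7](Cc1ccc(Br)cc1)[CH2:2][CH2:1][CH:9]=[CH2:3]`. As drawn, from left to right, this step is a transfer of the allyl group from boron to the imine carbon within the adduct of an allylborane with an imine, over a ring of six, giving an aminoborane. On the left stands a single molecule with two formal charges, a negative one on B6 and a positive one on N7. Two fluorine atoms sit on B6, and a bromobenzyl group, with the bromine para to the benzylic carbon, sits on N7. The allyl group is attached to B6 through C3, its methylene carbon; C9 is its middle carbon, and C1 is the terminal methylene of its double bond. C2 is a methylene carbon, double-bonded to N7. On the right stands a single neutral molecule with no formal charge on any atom, an aminoborane in which B6 has three bonds. The new bond on the product side is C1-C2, a single bond between two carbons that are both methylene ends on the left. The bond that is gone is C3-B6. C9-C3 rises to a double bond, C1-C9 drops to a single bond, and N7-C2 drops to a single bond. On N7 the right side has a chain of four carbons, running C2, C1, C9, C3, with C3 now the methylene end of its double bond. The geometries, the harmonic frequencies and the energies all come from one level, B3LYP-D3(BJ)/def2-SVP in the gas phase; in this class one molecule becomes another; both reaction energies are differences between the reactant and the product, each at its lowest located minimum, product side less reactant side; free energies are for ideal gases at 298.15 K, each species at 1 atm; the entropy term of a correction is minus that temperature times the change of entropy, so a loss of entropy gives it a plus sign. For this step the calculation gives a reaction energy of -23.6 kcal/mol in electronic energy and of -23.0 kcal/mol in free energy: its correction is +0.6 kcal/mol. This correction is made of +1.7 kcal/mol in zero-point energy and thermal enthalpy and -1.1 kcal/mol in the entropy term. Whatever the class, over 17,607 computed steps in which one molecule becomes another, the largest with 26 non-hydrogen atoms, the corrections have their median at +0.1 kcal/mol; -1.6 kcal/mol to +3.1 kcal/mol holds four in five; without a class to go by, the rule by the count of molecules gives the estimate: the electronic reaction energy itself, with a margin of 3.0 kcal/mol. Narrowed to this class (192 counted steps) the median correction is +1.5 kcal/mol and four in five fall between +0.5 kcal/mol and +2.6 kcal/mol; the step told here stands inside that range. For a further step of the class: add 1.5 kcal/mol to its electronic reaction energy to obtain the one in free energy; margin 1.1 kcal/mol (how far that range reaches from its median: at least four in five of the counted steps stay within that margin); neither margin says how accurate a reaction energy is at this level: each measures the spread of the correction; a class whose margin is over half of its median (1.1 kcal/mol on 1.5 kcal/mol) settles the correction's sign in four cases of five and leaves its size between +0.5 kcal/mol and +2.6 kcal/mol: the sign carries over, the amount does not. Here the rule by the count of molecules leaves -23.6 kcal/mol as it stands, and the calculation gives -23.0 kcal/mol: a gap of 0.6 kcal/mol, inside that rule's margin of 3.0 kcal/mol. With the class known, -23.6 kcal/mol plus 1.5 kcal/mol comes to -22.1 kcal/mol, which leaves 0.9 kcal/mol to the computed -23.0 kcal/mol, inside the class's margin of 1.1 kcal/mol; the nearer estimate is the one by the count of molecules.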